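A: Start with the groups as drawn in `COc1cccc(/[CH:6]=[CH:7]/[O:4][CH2:3][CH:9]=[CH2:8])c1`. C6 carries a benzene ring with a methoxy group in the meta position, plus one hydrogen, and C6 is double-bonded to C7.

B: And what sits next to that double bond?

A: C7 has one hydrogen and is bonded to O4. O4 is bonded to C3, a methylene carbon, and C3 is bonded to C9. C9 is double-bonded to C8, a terminal methylene carbon. The aryl group stands on C6 alone, and C3, C9 and C8 carry only hydrogens beyond the chain itself.

B: Which atoms take part, and which bonds change?

A: The chain C6, C7, O4, C3, C9, C8 runs through six atoms, and its two ends are C6 and C8. The reaction as drawn is `COc1cccc(/[CH:6]=[CH:7]/[O:4][CH2:3][CH:9]=[CH2:8])c1>>COc1cccc([C@@H:6]([CH2:8][CH:9]=[CH2:3])[CH:7]=[O:4])c1`. C6-C8 forms and O4-C3 breaks. C7-O4 rises to a double bond, and C3-C9 rises to a double bond. C6-C7 drops to a single bond, and C9-C8 drops to a single bond.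

B: Both paths share those bonds. Where is the fork, then?

A: It lies in the shape of the transition state. The reacting atoms form a ring of six atoms, boat on one path and chair on the other. Boat means that the six atoms lie roughly as in the boat form of cyclohexane, and chair means that they lie roughly as in its chair form.

B: What comes out at the other end?

A: The boat path gives `[CH2:3]=[CH:9][CH2:8][C@@H:6]([CH:7]=[O:4])c1cccc(OC)c1` and the chair path gives `[CH2:3]=[CH:9][CH2:8][C@H:6]([CH:7]=[O:4])c1cccc(OC)c1`. In both, C6 is bonded to the aryl group, to the aldehyde carbon C7, to C8 of the allyl group and to one hydrogen. The two products are drawn as mirror images, with opposite configurations at C6, but the hand drawn is arbitrary: the reactant is achiral, and each path gives both enantiomers.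

B: Before any energy, what would one expect from these structures?

A: The forecaster reasoned that a six-membered pericyclic ring should prefer the chair. It argued that the boat would suffer eclipsing along the partial bonds. The forecaster thought that the aryl group on C6 could lie outward in the chair. It judged that the remote methoxy group should act on both paths alike. The forecaster expected that the chair transition state would lie below the boat, and it guessed a size for that gap. The setting, unless another is named: electronic energy, ωB97M-V/def2-TZVP//B3LYP-D3(BJ)/def2-SVP, the gas phase, with a barrier measured from the reactant at its lowest located minimum. For the order of the two paths, the blind forecast that the chair path would have the lower barrier holds: the barrier in electronic energy above the reactant at its lowest located minimum at ωB97M-V/def2-TZVP//B3LYP-D3(BJ)/def2-SVP in the gas phase on the boat path, 36.0 kcal/mol, is higher than that on the chair path, 31.2 kcal/mol. The blind forecast of 3.0 kcal/mol for the gap by which the chair path would lie below the other, both barriers taken in electronic energy above the reactant at its lowest located minimum at ωB97M-V/def2-TZVP//B3LYP-D3(BJ)/def2-SVP in the gas phase, came out 1.8 kcal/mol too small, which counts as a hit.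

B: Now the fork itself: what stands between the two paths?

A: The chair path is favoured over the boat path, of the paths computed. As for the separation, the barrier in electronic energy above the reactant at its lowest located minimum at ωB97M-V/def2-TZVP//B3LYP-D3(BJ)/def2-SVP in the gas phase of the chair path lies 4.8 kcal/mol below that of the boat path.

B: How far have the bonds come at the two saddle points?

A: Charges are IAO charges and bond orders are Wiberg bond orders in the IAO basis, at B3LYP-D3(BJ)/def2-SVP. For the bond that breaks, O4-C3 has covered 62% of the way to its product bond order at the boat transition state, and O4-C3 has covered 57% of the way to its product bond order at the chair transition state.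

B: And the bond that forms, C6-C8?

A: At the boat transition state, C6-C8 is less advanced than O4-C3, and at the chair transition state, C6-C8 is less advanced than O4-C3.

B: Where do the saddle points sit along the path?

A: The transition state is central in both paths.

B: What about the charges on the reacting atoms?

A: The two paths are about the same in the share of its change in bond order that C6-C8 has made, the charge on C6, the charge on O4, the charge on C3 and the charge on C8, all at the transition state.

B: And the two products?

A: The reaction energy in electronic energy between the reactant and the product, each at its lowest located minimum at ωB97M-V/def2-TZVP//B3LYP-D3(BJ)/def2-SVP in the gas phase on the boat path, -15.0 kcal/mol, and that on the chair path, -15.0 kcal/mol, are about the same.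

B: One more check: what are the barriers with the energies taken at the level used for the geometries?

A: The barrier in electronic energy above the reactant at its lowest located minimum at B3LYP-D3(BJ)/def2-SVP in the gas phase on the boat path, 29.3 kcal/mol, is higher than that on the chair path, 25.9 kcal/mol.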